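Bonds to make and break, read off the drawing: `CO[C:2](=[O:7])[CH-:8][N+:1]#[C:9]C(F)(F)F>>CO[c:2]1[o:7][c:9](C(F)(F)F)[n:1][cH:8]1`. The step drawn here, read from left to right, is a ring closure of a C-acyl nitrile ylide to an oxazole. The bond to make is C9-O7, between the carbonyl oxygen O7 and the carbon C9. The reactant is a methyl ester: C2 carries the methoxy group and a double bond to O7, and its third neighbour is C8. C8 bears one hydrogen and the formal negative charge, and it is bonded to N1, which bears the formal positive charge. N1 is triple-bonded to C9, and C9 carries the trifluoromethyl group. Closing C9-O7 breaks nothing outright; the remaining drawn changes are changes of bond order, read from a Kekulé drawing of the product. C2-O7 drops to a single bond, C8-C2 rises to a double bond, and C9-N1 drops from a triple to a double bond. The product is neutral, with a new five-membered ring of O7, C2, C8, N1 and C9: C2 now bears the methoxy group beside the ring oxygen, and C9 bears the trifluoromethyl group between the ring oxygen and the ring nitrogen. On geometries from B3LYP-D3(BJ)/def2-SVP throughout: electronic energies in the gas phase, with barriers from the reactant at its lowest located minimum. The barrier of this step: 8.4 kcal/mol at B3LYP-D3(BJ)/def2-SVP; 9.4 kcal/mol at B3LYP-D3(BJ)/def2-TZVP; the move, +1.0 kcal/mol. The median move among 53 steps of its class computed alike is +0.3 kcal/mol; eight of ten are found in the span from -0.2 kcal/mol to +0.7 kcal/mol: this step lies over the upper end of that span. The class's median move, +0.3 kcal/mol, is slight, and the allowance is what counts; the class's median added to the barrier at B3LYP-D3(BJ)/def2-SVP estimates the barrier at B3LYP-D3(BJ)/def2-TZVP for a next step computed alike, 0.5 kcal/mol being the allowance: no fewer than eight of ten counted steps lay within the allowance. Left as it stands, this step's 8.4 kcal/mol at B3LYP-D3(BJ)/def2-SVP lies 1.0 kcal/mol from its barrier at B3LYP-D3(BJ)/def2-TZVP; the sum with the median, 8.7 kcal/mol, is 0.7 kcal/mol off, outside the allowance. This step is itself among the 53 steps counted.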